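A student asks: how do the two possible shifts of the dimethylboron group around this ring compare?

Start with the drawing, `C[B:4](C)[C@@H:7]1[CH:9]=[CH:2][CH:5]=[C:1]1C(F)F`. The ring has five carbons. The boron B4 carries two methyl groups and sits on C7, the one saturated ring carbon, which also keeps a hydrogen. C7 has two ring neighbours. C1 carries the difluoromethyl group and is double-bonded to C5. C9 carries a hydrogen and is double-bonded to C2.

Those two neighbours are the fork. One path, the shift onto the substituted carbon, takes the boron to C1. Drawn out, that is `C[B:4](C)[C@@H:7]1[CH:9]=[CH:2][CH:5]=[C:1]1C(F)F>>C[B:4](C)[C@:1]1(C(F)F)[CH:7]=[CH:9][CH:2]=[CH:5]1`. Here B4-C1 forms, B4-C7 breaks, C7-C9 rises to a double bond, C5-C2 rises to a double bond, C1-C5 drops to a single bond and C2-C9 drops to a single bond. The other path, the shift away from the group, takes the boron to C9 and ends in `C[B:4](C)[C@@H:9]1[CH:2]=[CH:5][C:1](C(F)F)=[CH:7]1`. There B4-C9 forms, B4-C7 breaks, C7-C1 rises to a double bond, C2-C5 rises to a double bond, C9-C2 drops to a single bond and C5-C1 drops to a single bond.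

What might one make of this from the structures alone? The forecaster reasoned that moving onto C1 would build a fully substituted carbon bearing both the group and the boron. It reasoned that the methyl groups on boron would have to pass the difluoromethyl group on the way in. The forecaster thought that the isomer keeping the group on a trigonal ring carbon would be the better stabilised diene. It argued that a withdrawing group at the receiving carbon would make that carbon a poorer donor to the empty orbital on boron. The forecaster expected that the shift away from the group would have the lower barrier by a clear margin.

Energies are given in electronic energy at ωB97M-V/def2-TZVP//B3LYP-D3(BJ)/def2-SVP in the gas phase, unless something else is named, and a barrier is counted from the reactant at its lowest located minimum. On the order of the two barriers, the blind forecast that the shift away from the group path would have the lower barrier holds: the barrier in electronic energy above the reactant at its lowest located minimum at ωB97M-V/def2-TZVP//B3LYP-D3(BJ)/def2-SVP in the gas phase on the shift away from the group path, 5.8 kcal/mol, is lower than that on the shift onto the substituted carbon path, 6.9 kcal/mol. The blind forecast of 2.5 kcal/mol for the gap by which the shift away from the group path would lie below the other, both barriers taken in electronic energy above the reactant at its lowest located minimum at ωB97M-V/def2-TZVP//B3LYP-D3(BJ)/def2-SVP in the gas phase, came out 1.4 kcal/mol too large, which counts as a hit.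

Now follow each path to its saddle point. By bond order is meant the Wiberg bond order in the IAO basis, at B3LYP-D3(BJ)/def2-SVP. The shift onto the substituted carbon reaches a saddle point with B4-C1 at 1.82 Å and B4-C7 at 1.77 Å at the transition state of the shift onto the substituted carbon path, and on average the two forming and breaking bonds stand at 49% of their change in bond order. The shift away from the group reaches one with B4-C9 at 1.78 Å and B4-C7 at 1.83 Å at the transition state of the shift away from the group path, and on average the two forming and breaking bonds stand at 57% of their change in bond order. The transition state is central in both paths.

Now the two paths side by side. The shift away from the group path is favoured over the shift onto the substituted carbon path, of the paths computed, and the barrier in electronic energy above the reactant at its lowest located minimum at ωB97M-V/def2-TZVP//B3LYP-D3(BJ)/def2-SVP in the gas phase of the shift away from the group path lies 1.1 kcal/mol below that of the shift onto the substituted carbon path.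

What differs at the two saddle points? Start with the bond that breaks on both paths: B4-C7 at the transition state of the shift onto the substituted carbon path, 1.77 Å, is shorter than that bond at the transition state of the shift away from the group path, 1.83 Å. On synchronicity, the synchronicity at the transition state of the shift away from the group path, 0.93, is larger than that at the transition state of the shift onto the substituted carbon path, 0.85.

The two products come next. The reaction energy in electronic energy between the separate, relaxed molecules of the two sides at ωB97M-V/def2-TZVP//B3LYP-D3(BJ)/def2-SVP in the gas phase on the shift onto the substituted carbon path, 2.0 kcal/mol, and that on the shift away from the group path, 2.1 kcal/mol, are about the same.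

One more pair of barriers closes the comparison. The barrier in electronic energy above the reactant at its lowest located minimum at B3LYP-D3(BJ)/def2-SVP in the gas phase on the shift away from the group path, 7.1 kcal/mol, is lower than that on the shift onto the substituted carbon path, 8.3 kcal/mol.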